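`C[C:2](N[N:9]=[C:1]=O)=[O:10]>>C[C:2]12N[N:9]1[C:1](=O)[O:10]2` is the first reaction of this case, and `C1OC[C@@H:3]2[C@H]1[NH:8]2>>C1OC[C-:3]2[C@H]1[NH2+:8]2` is the second. Which has the higher barrier, the ring closure of an open-chain acetamido isocyanate or the shift of a hydrogen from carbon to nitrogen in a fused aziridine, and how wide is the gap between them in electronic energy and in free energy?

The starting molecule of the first reaction, `C[C:2](N[N:9]=[C:1]=O)=[O:10]`, is an open chain. An acetyl group, made of a methyl group and the carbonyl pair C2 and O10, is bonded through C2 to a nitrogen that carries one hydrogen. This nitrogen is bonded in turn to N9, and N9 is the nitrogen of an isocyanate group: a double bond runs from N9 to C1, and another double bond from C1 to an unlabelled oxygen. The chain holds no ring and no formal charge. Three hydrogen atoms sit on the methyl carbon, and they and the one on nitrogen are all that the chain has.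

C2-N9 forms between the acetyl carbon and the isocyanate nitrogen, and C1-O10 forms between the isocyanate carbon and the acetyl oxygen. C2-O10 drops to a single bond, and N9-C1 drops to a single bond. No bond of the chain breaks. The atoms C2, N9, C1 and O10 are the reacting atoms, and at the transition state they form a ring of four atoms. The product `C[C:2]12N[N:9]1[C:1](=O)[O:10]2` is a bicycle. One ring has four members, C2, N9, C1 and O10; the other has three, C2, N9 and the nitrogen that carries the hydrogen, and is a diaziridine. The two rings share the new carbon-nitrogen bond. C2 now has four single bonds: to the methyl group, to two nitrogens and to O10. C1 keeps its double bond to the unlabelled oxygen, with N9 on one side and O10 on the other. Of the two carbon-oxygen double bonds at the start, one is left at the end. Every hydrogen atom stays on the atom that carried it at the start.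

The starting molecule of the second reaction, `C1OC[C@@H:3]2[C@H]1[NH:8]2`, is a bicycle from the outset. A five-membered ring holds one ether oxygen between two methylene groups and two other carbons, of which C3 is one. These two carbons and N8 make up a three-membered ring, an aziridine, fused to the ether ring along the carbon-carbon bond. C3 carries H3, its neighbour in both rings carries one hydrogen, and N8 carries one. The remaining hydrogen atoms are those of the two methylene groups. The molecule has no double bond and no formal charge.

C3-H3 breaks and N8-H3 forms. H3 goes from a ring carbon to the ring nitrogen directly bonded to it. The product `C1OC[C-:3]2[C@H]1[NH2+:8]2` keeps both rings and every bond among the heavy atoms. New at the end are two formal charges: C3, with three bonds and no hydrogen, is drawn negative, and N8, with two hydrogens and two ring bonds, is drawn positive. Every other hydrogen atom stays on the atom that carried it at the start.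

Read off the drawings, the two cases have several things in common. Each molecule holds a nitrogen that carries a hydrogen, each has oxygen in it, and each product holds a three-membered ring with nitrogen fused to another ring. They also differ in several respects. The three-membered ring is made in the first reaction and is present from the start in the second. The first reaction turns two double bonds into single bonds and builds two rings from a chain, while the second leaves the skeleton untouched and moves one atom. The first product is drawn without formal charges, the second with two. Put in the terms of a plain bookkeeping of atoms and molecules, one or more of the bonds that form or break in the second reaction end at a hydrogen atom, in the first reaction none does; both start from one molecule and end as one.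

All barriers here stand at ωB97M-V/def2-TZVP on geometries from B3LYP-D3(BJ)/def2-SVP in the gas phase; each barrier is counted from the minimum at the reactant end of the path. Zero-point and thermal terms come from a frequency calculation at B3LYP-D3(BJ)/def2-SVP, at 298.15 K. From electronic energy to free energy, the first reaction's barrier in kcal/mol reads 58.2 (electronic energy), 57.3 (zero-point energy added), 56.5 (enthalpy), 58.2 (free energy, harmonic, 1 atm), 58.2 (free energy, low modes after Grimme, 1 M). For the second reaction, in kcal/mol: 62.5 in electronic energy, 58.9 with zero-point energy, 59.0 as an enthalpy, 58.9 as a free energy (harmonic, 1 atm), 58.9 as a free energy (low modes after Grimme, 1 M). A move of the standard state from 1 atm to 1 M changes neither free-energy barrier: one species goes in and one saddle point comes out in each reaction. The low modes' treatment after Grimme moves the first reaction's barrier by about -0.1 and the second's by about 0.0 kcal/mol in the last step, apart from the standard state.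

For the closure of the four-membered ring and for the hydrogen shift, the calculation finds that zero-point energy shifts the second reaction's barrier by -3.6 and the first reaction's by -0.9 kcal/mol; 2.7 kcal/mol lies between the two steps, and the lower one is the second reaction's. On the bonds to hydrogen of both starting molecules, above 2,500 cm-1 the first reaction has four modes in the reactant and four at the saddle point, the second seven and six; in both the first count equals the number of bonds to hydrogen atoms. C3-H3 is the bond to hydrogen that breaks in the second reaction, and of the two zero-point steps the modes above 2,500 cm-1 give -0.2 in the first reaction and -4.5 kcal/mol in the second, 4.3 kcal/mol apart, the lower in the second reaction; all other modes together give -0.7 in the first and +0.9 kcal/mol in the second. Between the hydrogen shift and the ring closure, the zero-point step is the lower where a hydrogen is among the atoms whose bonds form or break, as in 79 of 100 pairs of this kind. The modes above 2,500 cm-1 are the stretches of the bonds to hydrogen; in the second reaction the hydrogen whose bond breaks has no such stretch at the saddle point, and that stretch's zero-point energy comes off the barrier. Placed beside other closures of its sort, the first reaction's zero-point step, -0.9 kcal/mol, lies between the first and the last tenth of the 2,894 reactions from one molecule with no hydrogen among the atoms whose bonds form or break, whose changing bonds close a ring of four: median -1.9, first and last tenth -3.3 and -0.8 kcal/mol. For the bicyclic amine, among the 624 reactions from one molecule, where a hydrogen goes from carbon to nitrogen, the zero-point step has a median of -3.9 and its first and last tenth at -4.9 and -3.1 kcal/mol: the second reaction's, -3.6 kcal/mol, lies between these two tenths. Back to the question of ring closure against hydrogen shift: the second reaction's barrier is the higher by 4.3 kcal/mol in electronic energy; in free energy (low modes after Grimme, 1 M) no more than 1.0 kcal/mol lies between the two.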